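`[CH2:9]=[CH2:4].[H]/N=C(/N)[C:2](N)([OH:7])[NH2:3]`

What happens when a carbon carrying a hydroxyl group meets a carbon-carbon double bond, as in this pair of molecules?

Let us begin with what the drawing tells us. Look at C2 in the nitrogen-bearing molecule. It carries four groups: the hydroxyl group with its oxygen O7, the amino group on N3, a second amino group, and a carbon that has a double bond to one nitrogen and a single bond to another. N3 holds two hydrogens, and one of them is named H3. The other molecule has two carbons, C4 and C9, joined by a double bond, and each of them is a methylene end. Now read the step as it is drawn: `[CH2:9]=[CH2:4].[H]/N=C(/N)[C:2](N)([OH:7])[NH2:3]>>[H]/N=C(N)\[C:2](N)=[N:3]\[H].[CH3:9][CH2:4][OH:7]`.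

Compare the two sides atom by atom. On the right, O7 sits on C4 and keeps its own hydrogen, while the former H3 sits on C9, so the two-carbon partner has become an alcohol. The nitrogen-bearing molecule has lost O7 and H3, and C2 and N3 are now joined by a double bond. So C4-O7 and C9-H3 are the new bonds, while H3-N3 and O7-C2 break. C2-N3 rises to a double bond, and C4-C9 drops to a single bond. In the calculation the reacting atoms form a ring of six atoms at the transition state: C2, N3, H3, C9, C4 and O7.

That leaves three questions. Where on the path does the transition state lie? How high is it? Do the four bonds that are made or broken change together, or one after the other?

Two conventions come in here. Bond orders are Wiberg bond orders in the IAO basis. Energies are given in electronic energy at B3LYP-D3(BJ)/def2-SVP in the gas phase, unless something else is named, and a barrier is counted from the complex of the two partners.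

At each point of the path, watch the new contacts C9-H3 and C4-O7 and the existing bonds H3-N3 and O7-C2. Look at where those four pairs of atoms stand. 1% into the stretch of the path in which the bonds change, the electronic energy at B3LYP-D3(BJ)/def2-SVP in the gas phase stands at 15.2 kcal/mol above the complex of the two partners; C9-H3 is 2.01 Å long (bond order 0.04), C4-O7 is 2.38 Å long (0.05), H3-N3 is 1.02 Å long (0.87), O7-C2 is 1.56 Å long (0.81).

Now turn to the saddle point. Where does it lie? The transition state comes at 56% of the stretch of the path in which the bonds change. Judged by how far the bond changes have come, the transition state is central.

How high is it? The climb comes out as a 48.8 kcal/mol barrier in electronic energy above the complex of the two partners at B3LYP-D3(BJ)/def2-SVP in the gas phase. Beside it stands a 58.1 kcal/mol barrier in electronic energy above the complex of the two partners at ωB97M-V/def2-TZVP//B3LYP-D3(BJ)/def2-SVP in the gas phase.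

Now the question of sequence: do the four bonds move as one event? Along the path the bonds change in one stage.

Compare them pair by pair at the saddle point. Take the carbon-oxygen bond on C2 against the two bonds to H3. O7-C2 is further along than C9-H3 at the transition state, and O7-C2 is further along than H3-N3 at the transition state. Now take the new carbon-oxygen bond against the same two. C4-O7 is further along than C9-H3 at the transition state, and at the transition state, H3-N3 is less advanced than C4-O7. That leaves the two bonds to H3 against each other. H3-N3 and C9-H3 are about equally far along at the transition state.

Now read the four bonds at the saddle point itself, length by length. 56% into the stretch of the path in which the bonds change, the electronic energy at B3LYP-D3(BJ)/def2-SVP in the gas phase stands at 48.8 kcal/mol above the complex of the two partners; C9-H3 is 1.59 Å long (bond order 0.28), C4-O7 is 1.89 Å long (0.48), H3-N3 is 1.16 Å long (0.60), O7-C2 is 2.15 Å long (0.23).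

The point at 56% of that stretch is not the path's end: its energy stands 69.4 kcal/mol above the minimum at the product end of the path. The calculation finds a reaction energy in electronic energy between the minima at the two ends of the path at B3LYP-D3(BJ)/def2-SVP in the gas phase that comes to -20.6 kcal/mol.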